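The step starts from a primary amide whose carbonyl carbon stands on an alkene carbon: `[H]/N=C(C#C)/C=[CH:2]\[C:7](=O)[NH2:4]>>O=[C:7]=[NH:4].[H]/N=C(\C#C)C=[CH2:2]`. The steps classed with this one are steps that start from one molecule, taken from two public data sets and computed anew; they share one pattern of bonds with it: a carbon-hydrogen bond forms, a carbon-carbon bond breaks, a hydrogen-nitrogen bond breaks and a carbon-nitrogen single bond becomes a double bond. In the steps of one class the same bonds change and the same ones share an atom; the members have at most 9 non-hydrogen atoms. The reactant `[H]/N=C(C#C)/C=[CH:2]\[C:7]([NH2:4])=O` is an open chain. Its amide carbon C7 bears the carbonyl oxygen and the amide nitrogen N4, and N4 bears two hydrogens, H4 among them. C7 is joined by a single bond to C2, an alkene carbon that carries one hydrogen. The other carbon of that alkene stands on an imine carbon, which bears an ethynyl group and a nitrogen with one hydrogen. N4 and C2 are both neighbours of C7, and H4 is the hydrogen that changes partner between them. In the same step the N4-H4 bond breaks, the C7-C2 bond breaks, the C2-H4 bond forms, and C7-N4 rises to a double bond. At the saddle point H4, N4, C7 and C2 form a ring of four atoms. Two molecules result: `[NH:4]=[C:7]=O`, isocyanic acid, in which C7 has double bonds to oxygen and to N4 and N4 bears one hydrogen, and `[H]/N=C(\C#C)C=[CH2:2]`, in which C2 is a methylene end with the former H4 as its second hydrogen. The two barriers told here count from the minimum at the reactant end of the path; in this class one molecule passes through the saddle point; all at B3LYP-D3(BJ)/def2-SVP in the gas phase, the geometries and harmonic frequencies too. No vibration is ever at rest; what all of them keep at absolute zero is the zero-point energy, and its change enters the barrier. With zero-point energy the barrier of this step reads 68.3 kcal/mol, in electronic energy 73.0 kcal/mol: they differ by the correction, -4.7 kcal/mol. Counted over 163 of the class's steps, the correction has a median of -5.1 kcal/mol; the middle four fifths reach from -6.6 kcal/mol to -3.5 kcal/mol; the step told here lies inside that range. With 5.1 kcal/mol taken off, the electronic barrier met the barrier with zero-point energy within 1.6 kcal/mol in at least four of five counted steps; the same serves for a further step of the class. The rule's answer for this step is 67.9 kcal/mol, the calculated barrier 68.3 kcal/mol; they part by 0.4 kcal/mol: inside the margin.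

How often such an estimate holds was counted on some computed cases of the class; for further cases it may hold less often.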